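`O=[N+]([O-])/[CH:3]=[CH:8]/[CH:1]=[CH2:9].CCC(=O)/[CH:2]=[CH:4]/C`

The nitro group sits on C3, one end of the four-carbon chain C3, C8, C1, C9. The other end, C9, is a methylene end, and C1 and C8 between them carry hydrogen alone. In the second molecule a propanoyl group sits on C2 and a methyl group on C4. The step as drawn is `O=[N+]([O-])/[CH:3]=[CH:8]/[CH:1]=[CH2:9].CCC(=O)/[CH:2]=[CH:4]/C>>CCC(=O)[C@H:2]1[CH2:9][CH:1]=[CH:8][C@H:3]([N+](=O)[O-])[C@@H:4]1C`. As drawn, from left to right, this step is a Diels-Alder reaction. Partner A is `[CH2:9]=[CH:1]/[CH:8]=[CH:3]/[N+](=O)[O-]`, which bears C1, C3, C8 and C9, and partner B is `C/[CH:4]=[CH:2]/C(=O)CC`, which bears C2 and C4.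

Two bonds form, C9-C2 and C3-C4, and the product ring holds six carbons. C1-C8 rises to a double bond, while C9-C1, C8-C3 and C2-C4 each drop to a single bond. Which pair of frontier orbitals of the two partners stands closer in energy? The gap from the HOMO of partner A to the LUMO of partner B at B3LYP-D3(BJ)/def2-SVP, 6.2 eV, is larger than the gap from the HOMO of partner B to the LUMO of partner A at B3LYP-D3(BJ)/def2-SVP, 3.8 eV.

How far apart are the carbons of the new bonds at the transition state? The optimised structure has C9-C2 at 2.31 Å and C3-C4 at 2.18 Å at the transition state. The finished ring then has a C9-C2 distance of 1.55 Å at the product end of the path and a C3-C4 distance of 1.55 Å. How far has each bond come in electronic terms? By bond order is meant the Wiberg bond order in the IAO basis, by charge the IAO charge, at B3LYP-D3(BJ)/def2-SVP. In the calculation, C9-C2 stands at 34% of its change in bond order at the transition state, and C3-C4 stands at 38% of its change in bond order. Where does this point lie between reactants and product? The transition state is early, and the path runs in one stage. How do the two bonds share the motion across the saddle point? The structure has a single imaginary frequency of 459i cm-1, and of the stretching of the two forming bonds in the imaginary mode, C9-C2 makes up 50%.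

That leaves the energy of the step. The level is ωB97M-V/def2-TZVP//B3LYP-D3(BJ)/def2-SVP in the gas phase, the energies are given in electronic energy with zero-point energy and a barrier is counted from the separated molecules, unless something else is named. How high is the climb? The calculation gives an 18.4 kcal/mol barrier above the separated molecules, in electronic energy with zero-point energy at ωB97M-V/def2-TZVP//B3LYP-D3(BJ)/def2-SVP in the gas phase. And where does the step end? It ends at a reaction energy of -40.4 kcal/mol between the separate, relaxed molecules of the two sides, in electronic energy with zero-point energy at ωB97M-V/def2-TZVP//B3LYP-D3(BJ)/def2-SVP in the gas phase.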